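`[F-:4].CC(C)[N+:6](C)(C)[CH3:3]`

Look first at the ammonium salt. N6 carries the positive charge, and four carbon groups sit on it: three methyl groups and one isopropyl group. C3 is one of those methyl groups, so it has only hydrogens beside N6. The other partner is a lone fluoride ion, F4. The reaction as drawn is `[F-:4].CC(C)[N+:6](C)(C)[CH3:3]>>[F:4][CH3:3].CC(C)[N:6](C)C`. The step drawn here, read from left to right, is a bimolecular nucleophilic substitution at an onium salt by an anion. The three methyl groups on N6 look alike on paper, and the labels pick out C3 as the one that moves. The new bond F4-C3 forms and C3-N6 breaks in the same step. The isopropyl group and the other two methyl groups stay on N6. A cation and an anion go in, and two neutral molecules come out.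

From these structures one would expect fluoride to come in at C3 from the side opposite N6. The forecaster reasoned that a methyl carbon would leave that approach open. The forecaster thought that the groups on N6 would do little to block it. The forecaster judged the departing amine to be a reasonable leaving group. It should rank below a halide in that role. Fluoride should also be well settled in a polar medium, and that should make the climb harder than for the bare anion. The forecaster argued that the attraction already counted in the complex of the two partners would give no further help. For the far end of the path, the forecaster reasoned that the strong new carbon-fluorine bond and the loss of two opposite charges would outweigh the broken carbon-nitrogen bond. It expected the medium to take back part of that gain, and it expected the step to stay clearly downhill.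

Here the level is ωB97M-V/def2-TZVP//B3LYP-D3(BJ)/ma-def2-SVP (with p functions on hydrogen) in a conductor-like polarizable continuum model of acetonitrile, energies are told in electronic energy and a barrier is measured from the complex of the two partners, save where something else is named; the geometries were optimised in that medium too. The exchange at C3 faces a 22.8 kcal/mol barrier above the complex of the two partners, in electronic energy at ωB97M-V/def2-TZVP//B3LYP-D3(BJ)/ma-def2-SVP (with p functions on hydrogen) in a conductor-like polarizable continuum model of acetonitrile. The blind forecast of 22.0 kcal/mol for the barrier in electronic energy above the complex of the two partners at ωB97M-V/def2-TZVP//B3LYP-D3(BJ)/ma-def2-SVP (with p functions on hydrogen) in a conductor-like polarizable continuum model of acetonitrile lies 0.8 kcal/mol under the calculated value and counts as a hit.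

That is one figure out of several that describe this same saddle point. Zero-point energy is the vibrational energy a molecule keeps even in its lowest state, which a bare electronic energy leaves out. With that term the calculation arrives at a 20.7 kcal/mol barrier above the complex of the two partners, in electronic energy with zero-point energy at ωB97M-V/def2-TZVP//B3LYP-D3(BJ)/ma-def2-SVP (with p functions on hydrogen) in a conductor-like polarizable continuum model of acetonitrile. Enthalpy is the next kind, with a 20.4 kcal/mol barrier above the complex of the two partners, in enthalpy at ωB97M-V/def2-TZVP//B3LYP-D3(BJ)/ma-def2-SVP (with p functions on hydrogen) in a conductor-like polarizable continuum model of acetonitrile. Free energy comes after it, as a 22.7 kcal/mol barrier above the complex of the two partners, in free energy (harmonic, 1 atm) at ωB97M-V/def2-TZVP//B3LYP-D3(BJ)/ma-def2-SVP (with p functions on hydrogen) in a conductor-like polarizable continuum model of acetonitrile. Treating the low modes separately gives a 21.5 kcal/mol barrier above the complex of the two partners, in free energy (low modes after Grimme, 1 atm) at ωB97M-V/def2-TZVP//B3LYP-D3(BJ)/ma-def2-SVP (with p functions on hydrogen) in a conductor-like polarizable continuum model of acetonitrile. The other standard state then appears as a 22.7 kcal/mol barrier above the complex of the two partners, in free energy (harmonic, 1 M) at ωB97M-V/def2-TZVP//B3LYP-D3(BJ)/ma-def2-SVP (with p functions on hydrogen) in a conductor-like polarizable continuum model of acetonitrile. With the low modes treated once more, the entry is a 21.5 kcal/mol barrier above the complex of the two partners, in free energy (low modes after Grimme, 1 M) at ωB97M-V/def2-TZVP//B3LYP-D3(BJ)/ma-def2-SVP (with p functions on hydrogen) in a conductor-like polarizable continuum model of acetonitrile.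

Now keep the structures as they are and change the method. With the saddle point and the minima on both sides kept as optimised at B3LYP-D3(BJ)/ma-def2-SVP (with p functions on hydrogen), the barrier in electronic energy above the complex of the two partners in a conductor-like polarizable continuum model of acetonitrile comes to 27.2 kcal/mol at B3LYP-D3(BJ)/ma-def2-SVP (with p functions on hydrogen), 20.7 kcal/mol at B3LYP-D3(BJ)/def2-TZVP, 25.2 kcal/mol at M06-2X/def2-TZVP, 24.7 kcal/mol at ωB97X-D/def2-TZVP and 22.8 kcal/mol at ωB97M-V/def2-TZVP.

Last comes the surrounding medium, taken in three settings. First, going from the gas phase to a conductor-like polarizable continuum model of acetonitrile at B3LYP-D3(BJ)/ma-def2-SVP (with p functions on hydrogen), both on the geometries optimised in a conductor-like polarizable continuum model of acetonitrile, in electronic energy, raises the barrier, counted from the complex of the two partners, by 51.6 kcal/mol. Second, going from the gas phase to a conductor-like polarizable continuum model of dichloromethane at B3LYP-D3(BJ)/ma-def2-SVP (with p functions on hydrogen), both on the geometries optimised in a conductor-like polarizable continuum model of acetonitrile, in electronic energy, raises the barrier, counted from the complex of the two partners, by 47.1 kcal/mol. Third, going from the gas phase to a conductor-like polarizable continuum model of water at B3LYP-D3(BJ)/ma-def2-SVP (with p functions on hydrogen), both on the geometries optimised in a conductor-like polarizable continuum model of acetonitrile, in electronic energy, raises the barrier, counted from the complex of the two partners, by 52.5 kcal/mol.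

Where does the step lead? The path has a reaction energy that comes to 10.0 kcal/mol between the minima at the two ends of the path, in electronic energy at B3LYP-D3(BJ)/ma-def2-SVP (with p functions on hydrogen) in a conductor-like polarizable continuum model of acetonitrile. The path also has a reaction energy that comes to 0.1 kcal/mol between the minima at the two ends of the path, in electronic energy at ωB97M-V/def2-TZVP//B3LYP-D3(BJ)/ma-def2-SVP (with p functions on hydrogen) in a conductor-like polarizable continuum model of acetonitrile. The blind forecast of -25.0 kcal/mol for the reaction energy in electronic energy between the minima at the two ends of the path at ωB97M-V/def2-TZVP//B3LYP-D3(BJ)/ma-def2-SVP (with p functions on hydrogen) in a conductor-like polarizable continuum model of acetonitrile lies 25.1 kcal/mol under the calculated value. The def2-TZVP basis has no diffuse functions, and so puts the fluoride ion too high in energy. B3LYP-D3(BJ)/ma-def2-SVP has them, and is the better guide here: it gives this step an electronic reaction energy of +10.0 kcal/mol between the two ends of the path.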